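In `C[C:8](C)=[N+:7](c1ccccc1Cl)[BH3-:5]>>C[CH:8](C)[N:7](c1ccccc1Cl)[BH2:5]`, the bond H5-C8 forms and B5-H5 breaks, as the hydrogen H5 passes from boron to carbon within one molecule. The reactant is a single species with two formal charges, a positive one on N7 and a negative one on B5, and no net charge overall. N7 has three partners: C8, joined to it by a double bond; B5, joined by a single bond; and a benzene ring. On that ring, the carbon next to the one attached to N7 bears a chlorine atom. B5 bears three hydrogens, H5 among them, and has N7 as its one other partner. C8 bears two methyl groups. B5 and C8 are not bonded to each other, and N7 stands between them in the chain of heavy atoms that H5 has to span. In the product, C8-N7 drops to a single bond and neither formal charge remains. C8 now bears the former H5, which gives N7 an isopropyl group, and B5 now bears two hydrogens.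

This reaction's class has a card (a summary in numbers, counted over reactions of one class), which rests on 57 reactions of our own computing; each is, as drawn, a hydride shift from boron to carbon in the Lewis adduct of a borane and an imine; all of them start from the adduct of borane, dimethylborane, or another borane with a hydrogen on boron, and the N-methylimine of cyclobutanone, an imine of formaldehyde, an imine of acetone, or an N-methyl ketimine with two identical carbon groups on the imine carbon, and have their barrier counted from that adduct, not from the free reactants. All energies here are electronic, at ωB97M-V/def2-TZVP//B3LYP-D3(BJ)/def2-SVP in the gas phase, and a barrier is measured from the minimum at the reactant end of the path. The card's median barrier is 25.1 kcal/mol, and eight of ten of its barriers lie between 20.9 kcal/mol and 28.8 kcal/mol. The card's test on itself: each member is left out in turn and given the median of the others; the mean absolute error is 2.6 kcal/mol, and 49% of the estimates lie within two kcal/mol. Left out in its turn, this reaction is given 25.0 kcal/mol. The calculation on this reaction itself puts the barrier at 25.3 kcal/mol. Held against the range that eight in ten of the card's barriers fill, this barrier lies inside it. The estimate came out 0.3 kcal/mol too low, a miss smaller than the card's mean error of 2.6 kcal/mol. At the saddle point, H5-C8 measures 1.88 Å to 1.99 Å in eight of ten of the card's reactions, 1.92 Å by the card's estimate and 1.99 Å in the calculation; B5-H5 measures 1.25 Å to 1.27 Å in eight of ten of the card's reactions, 1.26 Å by the card's estimate and 1.25 Å in the calculation.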